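Reading the groups off the drawing, `Brc1ccc([C:2](=[CH2:9])[N-:8][N+:4]#[C:6]c2ccccc2)cc1>>Brc1ccc([C:2]2=[N:8][N:4]=[C:6](c3ccccc3)[CH2:9]2)cc1`: C6 carries a plain phenyl ring, C9 is a methylene end with two hydrogens, and C2, its neighbour, carries a phenyl ring with bromine para to the attachment point.

The step drawn here, read from left to right, is a 1,5-electrocyclisation of an N-vinyl nitrile imine.

The reactant is one open-chain molecule with a backbone of five atoms: C9, C2, N8, N4, C6, in that order. C9 is double-bonded to C2, C2 is single-bonded to N8, N8 bears a formal negative charge, and N4 bears a formal positive charge and is triple-bonded to C6. The two charges cancel, so the molecule is neutral overall. C6 and C9 are the two ends of the backbone and share no bond in the reactant.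

On the product side there is again one molecule: a five-membered ring with three carbons and two adjacent nitrogens, and no formal charge anywhere. The one new bond is C6-C9, and it closes the ring. No pair of atoms joined in the reactant comes apart, so nothing is gone outright; the other changes are in bond multiplicity. C2-N8 rises to a double bond. C2-C9 drops to a single bond. C6-N4, triple in the reactant, is a double bond in the product. C9 is now a ring methylene between C2 and C6. At C6 the phenyl ring now shares the carbon with N4 and C9.

The energies are electronic, in the gas phase; each reaction energy is taken between the reactant and the product, each at its lowest located minimum; the two levels differ in how the energy is computed, not in the structures: the geometries are those of B3LYP-D3(BJ)/def2-SVP. The reaction energy of this step is -46.2 kcal/mol at M06-2X/def2-TZVP, -52.3 kcal/mol at ωB97M-V/def2-TZVP: a shift of -6.1 kcal/mol. For this class (133 counted steps), the median shift is -5.8 kcal/mol, with eight of ten between -6.5 kcal/mol and -5.1 kcal/mol; this step is among those counted and lies inside that span. On a further step of the class, its reaction energy at M06-2X/def2-TZVP less 5.8 kcal/mol stands for the one at ωB97M-V/def2-TZVP, give or take 0.7 kcal/mol, that span's farthest reach from its median; it is the shift's spread that the margin measures: how near either level comes to the true value is another matter. This step by the rule: -46.2 kcal/mol less 5.8 kcal/mol comes to -52.0 kcal/mol, where ωB97M-V/def2-TZVP gives -52.3 kcal/mol, a gap of 0.3 kcal/mol, inside the margin.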